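A: The forecaster had the structures in front of it, along with the bonds that change, the level and the medium. It had nothing from the calculation: no energy, no length, no bond order.

B: Then show me what it had.

A: Here is the step as drawn: `FC(F)(F)/[C:4]([CH:8]=[CH2:7])=[CH:2]\CCC/[CH:6]=[CH:3]/C(F)(F)F>>FC(F)(F)[C:4]1=[CH:8][CH2:7][C@H:3](C(F)(F)F)[C@H:6]2CCC[C@@H:2]12`.

A: As drawn, from left to right, this step is an intramolecular Diels-Alder reaction.

B: Read the atoms for me.

A: C7, C8, C4 and C2 make up the conjugated chain, with a trifluoromethyl group on C4. C6 and C3 carry the other double bond, with a trifluoromethyl group on C3. Three methylene groups link C2 to C6. C7-C3 and C2-C6 form, C8-C4 rises to a double bond, and C7-C8, C4-C2 and C3-C6 each drop to a single bond. The product has a five-membered ring fused to a six-membered ring.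

B: What did the forecaster make of the climb?

A: The forecaster reasoned that the trifluoromethyl groups would make both reacting units electron-poor. It expected no help from polarization in either direction. It thought that the short tether would repay part of the entropic cost. It also thought that the tether would exact a price in the bicyclic transition state. The forecaster concluded that the barrier would be raised by this pairing.

B: And the two forming bonds?

A: It expected them to be unequal. The forecaster reasoned that the tether would hold C2 close to C6, so C2-C6 should be the more advanced bond. The forecaster argued that C7-C3 should stay longer, held back by the trifluoromethyl group on C3 and by the remoteness of its two centres.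

B: What look did it give the saddle point?

A: The forecaster pictured both bonds still beyond bonding distance and the diene only partly distorted. The forecaster judged that the transition state would sit midway along the path, neither early nor late.

B: Now the calculation. What kind of path is it?

A: The path runs in one stage, and the saddle point has a single imaginary frequency of 440i cm-1. The ring fusion there is cis.

B: How high is the climb?

A: One convention for all of this: barriers are counted from the minimum at the reactant end of the path; unless something else is named they are given in electronic energy, in the gas phase, at ωB97M-V/def2-TZVP//B3LYP-D3(BJ)/def2-SVP. With the saddle point and the minima on both sides kept as optimised at B3LYP-D3(BJ)/def2-SVP, the barrier in electronic energy above the minimum at the reactant end of the path in the gas phase comes to 19.4 kcal/mol at B3LYP-D3(BJ)/def2-SVP, 21.7 kcal/mol at B3LYP-D3(BJ)/def2-TZVP, 18.6 kcal/mol at PBE0-D3(BJ)/def2-TZVP, 26.0 kcal/mol at ωB97X-D/def2-TZVP and 24.3 kcal/mol at ωB97M-V/def2-TZVP. The blind forecast of 28.0 kcal/mol for the barrier in electronic energy above the minimum at the reactant end of the path at ωB97M-V/def2-TZVP//B3LYP-D3(BJ)/def2-SVP in the gas phase was 3.7 kcal/mol too high.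

B: And the far end of the path?

A: The step ends with a reaction energy in electronic energy between the minima at the two ends of the path at ωB97M-V/def2-TZVP//B3LYP-D3(BJ)/def2-SVP in the gas phase that comes to -40.6 kcal/mol.

B: Now the lengths. What about the new bond on the trifluoromethyl side?

A: The saddle point has C7-C3 at 2.27 Å at the transition state. The forecast of 2.40 Å for C7-C3 was 0.13 Å too long, which counts as a hit.

B: And on the tether side?

A: There the optimised structure shows C2-C6 at 2.29 Å. The forecast of 2.15 Å for C2-C6 was 0.14 Å too short, which counts as a hit.

B: What do those bonds look like once the ring has closed?

A: For comparison, the closed ring has C7-C3 at 1.54 Å at the product end of the path and C2-C6 at 1.55 Å.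

B: What about the electrons at the saddle point?

A: The charges are IAO charges and the bond orders are of Wiberg's kind, in the IAO basis, at B3LYP-D3(BJ)/def2-SVP. The bond order of C7-C3 at the transition state, 0.34, and that of C2-C6, 0.32, are about the same. Around the ring, the saddle point has a C8-C4 bond order of 1.33 at the transition state and a C7-C8 bond order of 1.52. Beside them stand a C4-C2 bond order of 1.46 and a C3-C6 bond order of 1.50.

B: Do the ends of the new bond on the methylene side carry charge?

A: Set a charge of -0.27 e on C7 at the reactant end of the path beside a charge of -0.25 e on C7 at the transition state. For its partner atom, set a charge of -0.21 e on C3 at the reactant end of the path beside a charge of -0.19 e on C3 at the transition state.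

B: Which bond carries the motion over the saddle?

A: C7-C3 makes up 56% of the stretching of the two forming bonds in the imaginary mode, and C2-C6 makes up 44% of the stretching of the two forming bonds in the imaginary mode.

B: How far along is the saddle point, then?

A: C7-C3 has covered 35% of the way to its product bond order at the transition state, and C2-C6 has covered 33% of the way to its product bond order. The two forming bonds have made 34% of their change in bond order on average. The blind forecast that the transition state would be central does not hold: the transition state is early.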